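The bonds to be made and broken are read off the reaction as drawn: `O=[C:6]1[CH:5]=[C:3](C(F)F)[C@H:9]1Cl>>O=[C:6]=[CH:5]/[C:3](C(F)F)=[CH:9]/Cl`. The step drawn here, read from left to right, is an electrocyclic ring opening of a cyclobutenone to a vinylketene. The left side is a four-membered ring of C6, C5, C3 and C9, a cyclic ketone with its carbonyl group at C6 and its ring double bond between C5 and C3. The right side is an open chain, in which a ketene unit at C6 and C5 is joined to an alkene unit at C3 and C9. C6-C9 breaks, and this is the one connection between atoms that is lost; no two atoms become newly joined. C6-C5 rises to a double bond, which gives C6 two double bonds, one to oxygen and one to C5. C3-C9 rises to a double bond. C5-C3 drops to a single bond. The difluoromethyl group stands on C3. The chlorine atom stands on C9, a stereocentre with its configuration drawn in the ring; in the chain, chlorine is drawn across the C3-C9 double bond from C5. Each reaction energy is the difference between the minima at the two ends of the path: what the product side has, less what the reactant side has; the level is B3LYP-D3(BJ)/def2-SVP in the gas phase, for geometries and harmonic frequencies too; in this class one molecule becomes another; 298.15 K, every species an ideal gas at 1 atm. In electronic energy the reaction energy is -6.8 kcal/mol, in free energy -8.3 kcal/mol: this step's correction comes to -1.5 kcal/mol. By itself the entropy term is -1.1 kcal/mol: no molecule is gained or lost, so little free motion is traded for vibration or back; zero-point energy and thermal enthalpy make up the other -0.4 kcal/mol of the correction. For the 550 computed steps of whatever class in which one molecule becomes another, the largest with 23 non-hydrogen atoms, +0.7 kcal/mol is the median correction, and from -1.8 kcal/mol to +3.6 kcal/mol lie four in five; a step of an unknown class can go by this: add 0.7 kcal/mol to its electronic reaction energy, give or take 2.9 kcal/mol. In this class by itself 127 steps are counted: a median correction of -1.6 kcal/mol, with four in five from -2.4 kcal/mol to -0.8 kcal/mol; the step told here stands inside that range. On a further step of the class the estimate of the reaction energy in free energy is its electronic reaction energy less 1.6 kcal/mol, give or take 0.8 kcal/mol, as far as that range reaches from the median; both margins are on the correction between the two kinds of energy, neither on the level's own error. Here the rule by the count of molecules yields -6.1 kcal/mol and the calculation -8.3 kcal/mol: a gap of 2.2 kcal/mol, inside that rule's margin of 2.9 kcal/mol. By the class's median, -6.8 kcal/mol less 1.6 kcal/mol, the estimate for this step is -8.4 kcal/mol: a gap of 0.1 kcal/mol to the computed -8.3 kcal/mol, inside the class's margin of 0.8 kcal/mol; of the two the class's rule lands nearer.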